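Of the four reacting atoms in `COC(=O)[c:3]1c(=O)o[cH:6][cH:2][cH:8]1.C[C:4](Br)=[CH2:7]>>COC(=O)[C@:3]12C(=O)O[C@H:6]([CH:2]=[CH:8]1)[CH2:7][C@:4]2(C)Br`, C3 carries a methyl ester group and C4 carries a bromine atom and a methyl group. The step drawn here, read from left to right, is a Diels-Alder reaction of a 2-pyrone with an alkene. The left side holds two molecules. The first, `COC(=O)[c:3]1[cH:8][cH:2][cH:6]oc1=O`, is a six-membered lactone ring of five carbons and one oxygen. In that ring C3 lies between the lactone carbonyl carbon and C8, and C6, which bears one hydrogen, lies between the ring oxygen and C2. The partner, `[CH2:7]=[C:4](C)Br`, is an alkene whose methylene end, C7, is double-bonded to C4. The right side is one molecule, the bicyclic lactone `COC(=O)[C@:3]12[CH:8]=[CH:2][C@H:6]([CH2:7][C@:4]1(C)Br)OC2=O`. Two bonds form: C3-C4 joins the ester-bearing ring carbon to the carbon with the bromine, and C6-C7 joins the ring carbon next to the oxygen to the methylene end; none breaks. C4-C7 drops to a single bond, as do C3-C8 and C2-C6, and C8-C2 rises to a double bond. In the product three bridges of two atoms each join C3 and C6: C8 and C2, the lactone carbonyl carbon and the ring oxygen, and C4 and C7. The product is drawn with a defined configuration at C3, C4 and C6. Both levels are run on one set of geometries, from B3LYP-D3(BJ)/def2-SVP; electronic energies in the gas phase are used throughout; by reaction energy is meant the difference between the separate, relaxed molecules of the two sides. From B3LYP-D3(BJ)/def2-SVP to ωB97M-V/def2-TZVP this step's reaction energy goes from -23.3 kcal/mol to -28.2 kcal/mol: the reaction energy shifts by -4.9 kcal/mol. For this class (317 counted steps), the shift has its median at -5.2 kcal/mol; -6.4 kcal/mol to -4.2 kcal/mol holds eight of ten; this step, one of those counted, lies inside that span. Given a further step of the class, the class's rule gives that step's reaction energy at ωB97M-V/def2-TZVP as the one at B3LYP-D3(BJ)/def2-SVP less 5.2 kcal/mol, usually to within 1.2 kcal/mol (how far that span reaches from its median); it is the shift's spread that the margin measures: how near either level comes to the true value is another matter. For this step the rule yields -23.3 kcal/mol less 5.2 kcal/mol, that is -28.5 kcal/mol, against -28.2 kcal/mol at ωB97M-V/def2-TZVP, 0.3 kcal/mol away, inside the margin.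

How often such an estimate holds was counted on some computed cases of the class; for further cases it may hold less often.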